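`CC(C)C[C:2]#[CH:7].C[B:3](Cl)[Cl:6]>>CC(C)C/[C:2](=[CH:7]/[Cl:6])[B:3](C)Cl`

`Cl[C:2]#[CH:7].C[B:3](Cl)[Cl:6]>>C[B:3](Cl)/[C:2](Cl)=[CH:7]\[Cl:6]`

One class holds both reactions shown: taken from left to right as drawn, either one is a haloboration of an alkyne, boron and the halogen adding to one side over four centres.

The isobutyl member and the chloro member share the same boron reagent and the same kind of alkyne. In the reagent, B3 bears a methyl group and two chlorines, one of which is Cl6. The alkyne is a terminal one: C7 bears a hydrogen and C2 bears the substituent. Each left-hand side is these two molecules, and each right-hand side is one molecule, an alkene with boron on C2 and chlorine on C7. The bond changes are the same in both members. The right-hand side has two bonds that the left-hand side lacks, C2-B3 and C7-Cl6. The B3-Cl6 bond is gone, and C2-C7, drawn as a triple bond on the left-hand side, is drawn as a double bond on the right-hand side. The one group that differs is the group on C2. In the isobutyl member it is an isobutyl group, joined to C2 through its methylene carbon, and the branching carbon stands next to that methylene. In the chloro member it is a chlorine atom bonded straight to C2. On both sides of each reaction, the group sits on C2, an atom whose bonds change.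

A difference of 1.0 kcal/mol or less is too close to call; above that, the lower reaction energy is the more negative or less positive one; the four reaction energies are computed at B3LYP-D3(BJ)/def2-SVP for the gas phase; either member's reaction energy is a difference between the separate, relaxed molecules of the two sides: right-hand side less left-hand side; neither kind of energy has structures of its own: structures and harmonic frequencies are those of B3LYP-D3(BJ)/def2-SVP; in the free energies the temperature is 298.15 K and each molecule is an ideal gas at 1 atm; where two molecules become one, the free motion of two is traded for vibration in one, and the entropy so lost puts the reaction energy in free energy above the electronic one.

In electronic energy the reaction energy of the isobutyl member is -16.8 kcal/mol and that of the chloro member -23.7 kcal/mol: the chloro member is lower in reaction energy by 6.9 kcal/mol.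

Taken in free energy, the reaction energy is -1.7 kcal/mol in the isobutyl member's case and -10.9 kcal/mol in the chloro member's; the chloro member's reaction energy is the lower of the two, by 9.2 kcal/mol.

The difference, the chloro member's reaction energy less the isobutyl member's, is what a formal exchange would cost or give: the chloro member's reaction forwards together with the isobutyl member's backwards.

The isobutyl member's reaction energy shifts by +15.1 kcal/mol between electronic energy and free energy; the chloro member's shifts by +12.8 kcal/mol; the difference reads -6.9 kcal/mol in electronic energy and -9.2 kcal/mol in free energy and so changes by 2.3 kcal/mol.

The count for this class covers 52 pairs built from 61 reactions: a reaction energy shifts by 14.0 kcal/mol in the median, a difference by 0.4 kcal/mol (sizes only); eight in ten differences change by 0.8 kcal/mol at most; a lower member is named in electronic energy in 28 pairs; in free energy that member stays lower in 25, gives way in none, and the call is too close in 3; this pair is one of the pairs counted for the class.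

For one more pair from the class, the difference in electronic energy is kept as the estimate in free energy, with 0.8 kcal/mol either way covering eight cases out of ten; the ranking is kept in 25 of 28 ranked pairs; a difference changes by 0.4 kcal/mol in the median, a reaction energy on its own shifts by 14.0 kcal/mol: at least twice as much; the counts compare one setting with the other and give no verdict on the harmonic treatment.

For this pair the rule is off by 2.3 kcal/mol, a miss outside the 0.8 kcal/mol that covers eight pairs in ten; the chloro member stays the lower member, in electronic energy and in free energy.

How often such an estimate holds was counted on some computed cases of the class; for further cases it may hold less often.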